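In `C[C:6]#[N+:4][N-:3][C:5](c1ccoc1)=[O:2]>>C[c:6]1[n:4][n:3][c:5](-c2ccoc2)[o:2]1` one bond has to be made, C6-O2, and the drawing marks no bond to be broken. As drawn, from left to right, this step is a ring closure of an N-acyl nitrile imine to a 1,3,4-oxadiazole. The reactant is an open chain running O2, C5, N3, N4, C6: O2 is double-bonded to C5, C5 is singly bonded to N3, N3 is singly bonded to N4, and N4 is triple-bonded to C6. C5 also carries the furan ring, and C6 carries the methyl group. N4 bears the formal positive charge and N3 the formal negative charge. The two ends of the chain, O2 and C6, are the atoms that meet, and the new bond closes the chain into a ring. The product is drawn as a neutral five-membered ring holding two nitrogen atoms and one oxygen atom, with the methyl group and the furan ring as its substituents. In the product O2 is bonded to both C5 and C6, and N3 and N4 remain bonded to each other. C5-O2, a double bond in the reactant, drops to a single bond. N3-C5, a single bond in the reactant, rises to a double bond. C6-N4, drawn triple in the reactant, drops to a double bond in the ring of the product.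

The structures leave open the height of the barrier, the place of the transition state on the path and the course of the new bond. Energies and bond orders are needed for these. What follows is electronic energy at B3LYP-D3(BJ)/def2-SVP in the gas phase wherever nothing else is named, with each barrier counted from the minimum at the reactant end of the path. By bond order is meant the Wiberg bond order in the IAO basis, by charge the IAO charge. The bond to watch along the path is C6-O2, between the two ends of the chain. 1% into the stretch of the path in which the bonds change, the electronic energy at B3LYP-D3(BJ)/def2-SVP in the gas phase stands at 5.8 kcal/mol above the minimum at the reactant end of the path; C6-O2 is 2.57 Å long (bond order 0.10).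

How high is the barrier? The calculation finds a 6.9 kcal/mol barrier in electronic energy above the minimum at the reactant end of the path at B3LYP-D3(BJ)/def2-SVP in the gas phase. Beside it stands a 4.9 kcal/mol barrier in electronic energy above the minimum at the reactant end of the path at ωB97M-V/def2-TZVP//B3LYP-D3(BJ)/def2-SVP in the gas phase.

Where on the path does the transition state lie? The transition state comes at 26% of the stretch of the path in which the bonds change. What separates C6 and O2 at that point? 26% into the stretch of the path in which the bonds change, the electronic energy at B3LYP-D3(BJ)/def2-SVP in the gas phase stands at 6.9 kcal/mol above the minimum at the reactant end of the path; C6-O2 is 2.32 Å long (bond order 0.21). How far has the bond change come at the transition state? Judged by how far the bond change has come at the transition state, 16% (under 40% early, over 60% late), the transition state is early; the per cent of the stretch says where it lies on the way, which is another measure. At which point of the stretch does C6-O2 reach the midpoint of its change? C6-O2 reaches half of its change at 61% of the stretch of the path in which the bonds change. The path runs in one stage.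

The atoms C6 and O2 are now looked at again. 97% into the stretch of the path in which the bonds change, the electronic energy at B3LYP-D3(BJ)/def2-SVP in the gas phase stands at 22.7 kcal/mol below the minimum at the reactant end of the path; C6-O2 is 1.47 Å long (bond order 0.99). The point at 97% of that stretch is not the path's end: its energy stands 9.0 kcal/mol above the minimum at the product end of the path. The step comes out with a reaction energy in electronic energy between the minima at the two ends of the path at B3LYP-D3(BJ)/def2-SVP in the gas phase that comes to -31.7 kcal/mol. With the geometries unchanged, a better level, ωB97M-V/def2-TZVP, gives this step a reaction energy of -39.8 kcal/mol.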